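Notes to self on `O[CH3:2].[H]/N=[CH:1]/[N:4](N)N>>[H]/N=[CH:1]/[CH2:2]O.N[NH:4]N`. Start with what is drawn. The first partner is `[CH3:2]O`: C2 is the carbon, it carries the hydroxyl group and H2 is one of its hydrogens. The second partner is `[H]/N=[CH:1]/[N:4](N)N`: C1 is the imine carbon, doubly bonded to a nitrogen that carries a hydrogen, and singly bonded to N4. N4 in turn carries two amino groups. The products are `[H]/N=[CH:1]/[CH2:2]O` and `N[NH:4]N`. Two bonds form and two bonds break. C2-C1 forms and H2-N4 forms. C2-H2 breaks and N4-C1 breaks. The imine double bond at C1 is drawn the same on both sides. The reacting atoms C2, H2, N4 and C1 make a ring of four atoms at the transition state.

What would one expect from the drawing alone? The forecaster reasoned that nothing in either partner should make this swap easy. It reasoned that H2 would be neither acidic nor hydridic to a useful degree, and that the hydroxyl group would give only weak support to any charge developing on C2. To the forecaster N4 was a poor leaving group from the imine carbon, while its lone pair might still serve to pick up H2. The forecaster concluded that a four-centre exchange with no metal and no strong polarisation should be among the costliest elementary steps. On sequence, the forecaster judged C1 the most electrophilic site, so it expected C2 to come toward C1 first. The forecaster thought that the carbon-nitrogen bond at C1 would give way last, since N4 should leave only once it has begun to take up H2. The forecaster assumed an exchange with no marked energy bias either way, so the transition state should sit about midway. It expected staggered bond changes but no hidden intermediate.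

Conventions for these notes: energies are given in electronic energy at B3LYP-D3(BJ)/def2-SVP in the gas phase, unless something else is named, and a barrier is counted from the complex of the two partners. Also, by bond order is meant the Wiberg bond order in the IAO basis.

Now walk the path from the reactant end. The thing to look at at the start is where H2 stands between C2 and N4, and the gap between the two carbons: at 1% of the stretch of the path in which the bonds change the electronic energy at B3LYP-D3(BJ)/def2-SVP in the gas phase is 22.9 kcal/mol above the complex of the two partners, with C2-C1 at 2.63 Å (bond order 0.01), H2-N4 at 1.91 Å (0.03), C2-H2 at 1.08 Å (0.90), N4-C1 at 1.40 Å (1.08).

Where is the top? In the calculation, the transition state comes at 29% of the stretch of the path in which the bonds change. The climb comes out as a barrier of 84.8 kcal/mol in electronic energy above the complex of the two partners at B3LYP-D3(BJ)/def2-SVP in the gas phase. Single points on the same geometries give a barrier of 84.5 kcal/mol in electronic energy above the complex of the two partners at ωB97M-V/def2-TZVP//B3LYP-D3(BJ)/def2-SVP in the gas phase. On the height, the blind forecast of 52.0 kcal/mol for the barrier in electronic energy above the complex of the two partners at B3LYP-D3(BJ)/def2-SVP in the gas phase lies 32.8 kcal/mol under the calculated value.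

How do the four bonds stand relative to one another at the top? H2-N4 is further along than C2-C1 at the transition state, and at the transition state, N4-C1 is less advanced than C2-H2. With H2-N4 ahead there, the forecaster's guess that C2 would come toward C1 first does not hold. For the character of the saddle point: the blind forecast that the transition state would be central holds: judged by how far the bond changes have come, the transition state is central.

Do the bonds change together or one after the other? For the hydrogen, along the path C2-H2 and H2-N4 change together. For the leaving nitrogen, along the path N4-C1 lags behind H2-N4. The blind forecast that C2-C1 would change before N4-C1 along the path holds: along the path C2-C1 changes before N4-C1.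

Past the top, the bond left to watch is the one between the imine carbon and the leaving nitrogen, next to the new carbon-carbon contact: at 75% of the stretch of the path in which the bonds change the electronic energy at B3LYP-D3(BJ)/def2-SVP in the gas phase is 38.6 kcal/mol above the complex of the two partners, with C2-C1 at 1.56 Å (bond order 0.95), H2-N4 at 1.02 Å (0.88), C2-H2 at 2.40 Å (0.00), N4-C1 at 1.75 Å (0.53).

Last question, the profile as a whole: the blind forecast that the path would run in one stage holds: the path has a single stage.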